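`CC[C:1]1=[CH:8][CH2:7][N:9]=[N:6][C@@H:3]1c1ccccc1`

A phenyl group and a hydrogen sit on C3, the ring carbon bonded to N6. Next to it, C1 carries an ethyl group and a double bond to C8, while C7 is a plain methylene bonded to N9. The reactant is a six-membered ring with a nitrogen-nitrogen double bond in it. The step runs `CC[C:1]1=[CH:8][CH2:7][N:9]=[N:6][C@@H:3]1c1ccccc1>>CC/[C:1]([CH:8]=[CH2:7])=[CH:3]/c1ccccc1.[N:9]#[N:6]`. As drawn, from left to right, this step is a retro-Diels-Alder loss of dinitrogen from a 3,6-dihydropyridazine to a diene. C3-N6 and C7-N9 both break, and N6 and N9 leave as dinitrogen. C1-C3 rises to a double bond, as does C7-C8, and C8-C1 drops to a single bond.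

The forecaster reasoned that C3-N6 and C7-N9 would stretch together in one cyclic transition state. From the structures one would expect the phenyl on C3 to conjugate with the new double bond and to support any charge or radical character appearing at C3. The forecaster thought the ethyl on C1 would matter little. The forecaster argued that forming the nitrogen triple bond should be the main driver. It reasoned that the step should therefore run downhill, and that the transition state should come early. The forecaster concluded that this cleavage should cost less than carbocyclic ring fragmentations.

Barriers are counted from the reactant at its lowest located minimum; unless something else is named they are given in electronic energy, in the gas phase, at ωB97M-V/def2-TZVP//B3LYP-D3(BJ)/def2-SVP. The calculation arrives at a barrier of 14.8 kcal/mol in electronic energy above the reactant at its lowest located minimum at ωB97M-V/def2-TZVP//B3LYP-D3(BJ)/def2-SVP in the gas phase. The blind forecast of 31.0 kcal/mol for the barrier in electronic energy above the reactant at its lowest located minimum at ωB97M-V/def2-TZVP//B3LYP-D3(BJ)/def2-SVP in the gas phase was 16.2 kcal/mol too high.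

The first correction brings a barrier of 12.7 kcal/mol in electronic energy with zero-point energy above the reactant at its lowest located minimum at ωB97M-V/def2-TZVP//B3LYP-D3(BJ)/def2-SVP in the gas phase. After that stands a barrier of 12.9 kcal/mol in enthalpy above the reactant at its lowest located minimum at ωB97M-V/def2-TZVP//B3LYP-D3(BJ)/def2-SVP in the gas phase. Then comes a barrier of 12.5 kcal/mol in free energy (harmonic, 1 atm) above the reactant at its lowest located minimum at ωB97M-V/def2-TZVP//B3LYP-D3(BJ)/def2-SVP in the gas phase. Going from electronic energy to free energy (harmonic, 1 atm) at B3LYP-D3(BJ)/def2-SVP in the gas phase lowers the barrier, counted from the reactant at its lowest located minimum, by 2.2 kcal/mol.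

The treatment of low modes after Grimme gives each vibration an entropy between that of a harmonic oscillator and that of a free rotor, closer to the rotor the softer the vibration, while zero-point energy and enthalpy stay harmonic. With that treatment the result is a barrier of 12.5 kcal/mol in free energy (low modes after Grimme, 1 atm) above the reactant at its lowest located minimum at ωB97M-V/def2-TZVP//B3LYP-D3(BJ)/def2-SVP in the gas phase. Changing the standard state leaves a barrier of 12.5 kcal/mol in free energy (harmonic, 1 M) above the reactant at its lowest located minimum at ωB97M-V/def2-TZVP//B3LYP-D3(BJ)/def2-SVP in the gas phase. The same change on the Grimme route leaves a barrier of 12.5 kcal/mol in free energy (low modes after Grimme, 1 M) above the reactant at its lowest located minimum at ωB97M-V/def2-TZVP//B3LYP-D3(BJ)/def2-SVP in the gas phase.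

A second starting point is the minimum at the reactant end of the path, and from there the calculation has a barrier of 14.8 kcal/mol in electronic energy above the minimum at the reactant end of the path at ωB97M-V/def2-TZVP//B3LYP-D3(BJ)/def2-SVP in the gas phase.

The step leads to a reaction energy in electronic energy between the minima at the two ends of the path at ωB97M-V/def2-TZVP//B3LYP-D3(BJ)/def2-SVP in the gas phase that comes to -34.7 kcal/mol. The geometry method alone shows a reaction energy in electronic energy between the minima at the two ends of the path at B3LYP-D3(BJ)/def2-SVP in the gas phase that comes to -30.6 kcal/mol. Counting the separate molecules yields a reaction energy in electronic energy between the separate, relaxed molecules of the two sides at ωB97M-V/def2-TZVP//B3LYP-D3(BJ)/def2-SVP in the gas phase that comes to -36.0 kcal/mol. The blind forecast of -46.0 kcal/mol for the reaction energy in electronic energy between the separate, relaxed molecules of the two sides at ωB97M-V/def2-TZVP//B3LYP-D3(BJ)/def2-SVP in the gas phase was 10.0 kcal/mol too low.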